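No bond is drawn as forming in `O=[c:5]1[o:7][c:9](-c2ccc(C(F)(F)F)cc2)[n:2][n:6]1C1CC1>>O=[C:5]=[O:7].FC(F)(F)c1ccc([C:9]#[N+:2][N-:6]C2CC2)cc1`; two bonds have to break, C9-O7 and N6-C5. The ring of `O=[c:5]1[o:7][c:9](-c2ccc(C(F)(F)F)cc2)[n:2][n:6]1C1CC1` has five atoms: C5, O7, C9, N2 and N6. C5 carries the exocyclic oxygen, N6 the cyclopropyl group, and C9 the aryl ring with its trifluoromethyl group. With C9-O7 and N6-C5 broken, C5 and O7 leave with the exocyclic oxygen as a separate molecule, and C5-O7 rises to a double bond. The other fragment, `FC(F)(F)c1ccc([C:9]#[N+:2][N-:6]C2CC2)cc1`, keeps the chain C9, N2, N6, drawn with a triple bond between C9 and N2, a positive charge on N2 and a negative charge on N6. The step drawn here, read from left to right, is a loss of carbon dioxide from a 1,3,4-oxadiazol-2(3H)-one to a nitrile imine.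

The saddle point and the minima on both sides were optimised at B3LYP-D3(BJ)/def2-SVP, and every other level discussed here is a single point on those geometries. How high does the saddle point lie at the geometry's own level? How far does that number differ at the other levels? And what separates the two sides of the step at each of them? Unless something else is named, an energy here is an electronic energy at B3LYP-D3(BJ)/def2-SVP in the gas phase and a barrier is counted from the reactant at its lowest located minimum.

The shifts come first, beginning with the dispersion term: at B3LYP-D3(BJ)/def2-SVP, in electronic energy, the D3(BJ) dispersion term moves the barrier, counted from the reactant at its lowest located minimum, by 0.1 kcal/mol: the two values count as about the same. With the basis set kept, going from B3LYP-D3(BJ)/def2-SVP to PBE0-D3(BJ)/def2-SVP//B3LYP-D3(BJ)/def2-SVP, in electronic energy in the gas phase, raises the barrier, counted from the reactant at its lowest located minimum, by 6.2 kcal/mol. With that basis set still in place and another functional in use, going from B3LYP-D3(BJ)/def2-SVP to ωB97X-D/def2-SVP//B3LYP-D3(BJ)/def2-SVP, in electronic energy in the gas phase, raises the barrier, counted from the reactant at its lowest located minimum, by 7.7 kcal/mol. Staying with that functional and changing the basis set, going from B3LYP-D3(BJ)/def2-SVP to ωB97X-D/6-311+G(d,p)//B3LYP-D3(BJ)/def2-SVP, in electronic energy in the gas phase, raises the barrier, counted from the reactant at its lowest located minimum, by 4.4 kcal/mol. A further functional and a further basis set come in at the end of the series: going from B3LYP-D3(BJ)/def2-SVP to ωB97M-V/def2-TZVP//B3LYP-D3(BJ)/def2-SVP, in electronic energy in the gas phase, raises the barrier, counted from the reactant at its lowest located minimum, by 7.0 kcal/mol.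

Now the barriers themselves, in the same order. The loss of the ring starts from a barrier that comes to 55.7 kcal/mol in electronic energy above the reactant at its lowest located minimum at B3LYP-D3(BJ)/def2-SVP in the gas phase. Beside it stands a barrier that comes to 55.6 kcal/mol in electronic energy above the reactant at its lowest located minimum at B3LYP/def2-SVP//B3LYP-D3(BJ)/def2-SVP in the gas phase. The next entry in the series is a barrier that comes to 61.9 kcal/mol in electronic energy above the reactant at its lowest located minimum at PBE0-D3(BJ)/def2-SVP//B3LYP-D3(BJ)/def2-SVP in the gas phase. Then comes a barrier that comes to 63.4 kcal/mol in electronic energy above the reactant at its lowest located minimum at ωB97X-D/def2-SVP//B3LYP-D3(BJ)/def2-SVP in the gas phase. The same saddle point then carries a barrier that comes to 60.1 kcal/mol in electronic energy above the reactant at its lowest located minimum at ωB97X-D/6-311+G(d,p)//B3LYP-D3(BJ)/def2-SVP in the gas phase. The series closes with a barrier that comes to 62.7 kcal/mol in electronic energy above the reactant at its lowest located minimum at ωB97M-V/def2-TZVP//B3LYP-D3(BJ)/def2-SVP in the gas phase.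

The two sides of the step remain to be set against each other, again in that order. The calculation opens with a reaction energy of 48.0 kcal/mol in electronic energy between the separate, relaxed molecules of the two sides at B3LYP-D3(BJ)/def2-SVP in the gas phase. Beside it stands a reaction energy of 43.0 kcal/mol in electronic energy between the separate, relaxed molecules of the two sides at B3LYP/def2-SVP//B3LYP-D3(BJ)/def2-SVP in the gas phase. Next comes a reaction energy of 56.1 kcal/mol in electronic energy between the separate, relaxed molecules of the two sides at PBE0-D3(BJ)/def2-SVP//B3LYP-D3(BJ)/def2-SVP in the gas phase. The series continues with a reaction energy of 55.0 kcal/mol in electronic energy between the separate, relaxed molecules of the two sides at ωB97X-D/def2-SVP//B3LYP-D3(BJ)/def2-SVP in the gas phase. After it stands a reaction energy of 47.9 kcal/mol in electronic energy between the separate, relaxed molecules of the two sides at ωB97X-D/6-311+G(d,p)//B3LYP-D3(BJ)/def2-SVP in the gas phase. The end of the series is a reaction energy of 51.6 kcal/mol in electronic energy between the separate, relaxed molecules of the two sides at ωB97M-V/def2-TZVP//B3LYP-D3(BJ)/def2-SVP in the gas phase.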